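Study note, one step. What the forecaster could see: the two structures, the bonds that change, the level, the medium and the question asked. What it could not see: any number of the calculation, so no energy, no distance and no charge. The drawing it worked from is this one: `CC(=O)/[CH:4]=[N+:5](\C)[CH2-:7].C/[CH:9]=[CH:3]\OC(F)(F)F>>CC(=O)[C@@H:4]1[N:5](C)[CH2:7][C@@H:3](OC(F)(F)F)[C@H:9]1C`. The step drawn here, read from left to right, is a 1,3-dipolar cycloaddition of an azomethine ylide to an alkene. Partner A is `[CH2-:7]/[N+:5](C)=[CH:4]/C(C)=O`, which bears C4, N5 and C7, and partner B is `C/[CH:9]=[CH:3]\OC(F)(F)F`, which bears C3 and C9.

Reading the drawing: N5 carries a methyl group and the formal plus charge, C7 is a methylene end with the formal minus charge, and C4 carries the acetyl group. In partner B, C3 holds the oxygen of the trifluoromethoxy group and C9 holds a methyl group. Two bonds form, C4-C9 and C7-C3, and C9-C3 drops to a single bond, as does C4-N5. The product is a five-membered ring with one nitrogen in it.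

Now the forecaster's line of thought. It reasoned that C7 would be the more nucleophilic end of the dipole, with only hydrogens on it. The acetyl group on C4 should spread charge and leave that end the less reactive one. On the alkene, the oxygen lone pair should push density toward C9, but the trifluoromethyl group should temper that donation. The forecaster judged the alkene to be only mildly electron-rich. It expected C7-C3 to be the more advanced bond at the transition state, with the most nucleophilic end meeting the oxygen-bearing carbon. It thought that C4-C9 would trail, as a contact between two substituted carbons that should also be electronically the weaker one. For each of the two it guessed a length at the transition state. For the height, the forecaster reasoned that two substituted ends and a mildly deactivated alkene would decide the free-energy barrier above the complex of the two partners. It concluded that the transition state would be central, with both bonds still over their final lengths and the ring still open.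

Now the calculation, beginning with the height of the climb. Here the level is ωB97M-V/def2-TZVP//B3LYP-D3(BJ)/def2-SVP in the gas phase, energies are told in free energy (low modes after Grimme, 1 M) and a barrier is measured from the complex of the two partners, save where something else is named. In the calculation, level after level on the same structures (the saddle point and the minima on both sides, from B3LYP-D3(BJ)/def2-SVP), the barrier in free energy (low modes after Grimme, 1 M) above the complex of the two partners in the gas phase reads 11.3 kcal/mol at B3LYP-D3(BJ)/def2-SVP, 11.3 kcal/mol at B3LYP-D3(BJ)/6-31G(d), 12.8 kcal/mol at M06-2X/def2-TZVP, 9.6 kcal/mol at PBE0-D3(BJ)/def2-SVP and 12.9 kcal/mol at ωB97M-V/def2-TZVP. The blind forecast of 19.0 kcal/mol for the barrier in free energy (low modes after Grimme, 1 M) above the complex of the two partners at ωB97M-V/def2-TZVP//B3LYP-D3(BJ)/def2-SVP in the gas phase turned out 6.1 kcal/mol too high. The step as a whole comes with a -41.3 kcal/mol reaction energy between the minima at the two ends of the path, in free energy (low modes after Grimme, 1 M) at ωB97M-V/def2-TZVP//B3LYP-D3(BJ)/def2-SVP in the gas phase. Along the path the bonds change in one stage.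

Next the saddle point itself, which is exo, the reference group here being methyl, and has the carbonyl of the acetyl group s-cis to the reacting C4-N5 double bond. What does it cost to bend the partners into that shape, and what do they get back from each other? The electronic distortion energy of partner A at B3LYP-D3(BJ)/def2-SVP in the gas phase, 9.6 kcal/mol, and that of partner B, 9.6 kcal/mol, are about the same. Against this the calculation sets an electronic interaction energy of -18.0 kcal/mol between the two distorted partners at the transition state at B3LYP-D3(BJ)/def2-SVP in the gas phase.

On to the distances between the reacting carbons. The optimised structure has C4-C9 measuring 2.46 Å at the transition state. The forecast of 2.50 Å for C4-C9 turned out 0.04 Å too long, which counts as a hit. The other new bond comes in with C7-C3 measuring 2.24 Å. The forecast of 2.20 Å for C7-C3 turned out 0.04 Å too short, which counts as a hit. In the closed ring the same bonds show as C4-C9 measuring 1.57 Å at the product end of the path and C7-C3 measuring 1.55 Å.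

Bond orders and charges come next. The charges are IAO charges and the bond orders are of Wiberg's kind, in the IAO basis, at B3LYP-D3(BJ)/def2-SVP. On the flow of charge, partner A has given up 0.08 e of charge at the transition state, and partner B has taken up 0.08 e of charge at the transition state. The two new bonds appear as C4-C9 with a bond order of 0.25 at the transition state and C7-C3 with a bond order of 0.34. Inside the partners the saddle point keeps C9-C3 with a bond order of 1.53 and C7-N5 with a bond order of 1.36.

How far has each new bond come on its way? C4-C9 has covered 27% of the way to its product bond order, and C7-C3 has covered 36% of the way to its product bond order. The same structure has a synchronicity of 0.86 at the transition state. The two forming bonds have made 31% of their change in bond order on average at the transition state. Where the saddle point sits on the path is the remaining question. The blind forecast that the transition state would be central does not hold: the saddle point is early.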